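Start with the bonds to be made and broken, labelled on the drawing: `O=[C:7]1[CH2:3][CH:6]=[C:5]1Oc1ccccc1>>O=[C:7]=[C:5](Oc1ccccc1)[CH:6]=[CH2:3]`. The step drawn here, read from left to right, is an electrocyclic ring opening of a cyclobutenone to a vinylketene. The left-hand molecule, `O=[C:7]1[CH2:3][CH:6]=[C:5]1Oc1ccccc1`, has a four-membered carbon ring of C7, C3, C6 and C5. C7 is the ketone carbon, bonded to the carbonyl oxygen, C3 and C5. C3 is a methylene carbon with two hydrogens. C6 carries one hydrogen and is double-bonded to C5, and C5 carries a phenoxy group through its oxygen. One bond breaks: C7-C3, the ring bond between the ketone carbon and the methylene carbon. Three more bonds change as drawn. C7-C5 rises to a double bond, C6-C3 rises to a double bond, and C5-C6 drops to a single bond. The right-hand molecule, `[CH2:3]=[CH:6][C:5](=[C:7]=O)Oc1ccccc1`, is an open chain. C3 is its methylene end, double-bonded to C6, which carries the one hydrogen it had in the ring. C5 is the inner carbon of the ketene unit, with the phenoxy group on it, and C7 is the outer carbon, double-bonded to oxygen. No structure was relaxed in a solvent model: each such model acts on the gas-phase geometries as they are; a barrier is counted from the reactant at its lowest located minimum; barriers are told in electronic energy, at B3LYP-D3(BJ)/def2-SVP. This step has a barrier of 29.4 kcal/mol in the gas phase and one of 30.0 kcal/mol in a conductor-like polarizable continuum model of toluene: the change of medium shifts the barrier by +0.6 kcal/mol. Across the 919 steps counted in this class, the median shift of the barrier is +0.8 kcal/mol; eight of ten lie between +0.3 kcal/mol and +1.1 kcal/mol; this step belongs to those counted and lies within that span. Turning to a further step of this class, the class's rule gives that step's barrier in the conductor-like model of toluene as the one in the gas phase plus 0.8 kcal/mol, the margin being 0.5 kcal/mol, the span's greatest distance from the median; the margin speaks of the shift alone and leaves open whether the continuum model is right; more than half of the median shift is margin here (0.5 kcal/mol of 0.8 kcal/mol): the direction carries to a further step, the size much less so. With this step's own numbers the rule reads 29.4 kcal/mol plus 0.8 kcal/mol, or 30.2 kcal/mol; the barrier computed in the conductor-like model of toluene is 30.0 kcal/mol; the two lie 0.2 kcal/mol apart, inside the margin; without the 0.8 kcal/mol of the rule the gap is 0.6 kcal/mol.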